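`C[C:6]([O:7][CH2:5][C:3](c1cccnc1)=[CH2:8])=[S:2]`

S2-C8 has to form and O7-C5 has to break, and we can write both ends of the step in one line: `C[C:6]([O:7][CH2:5][C:3](c1cccnc1)=[CH2:8])=[S:2]>>C[C:6](=[O:7])[S:2][CH2:8][C:3](c1cccnc1)=[CH2:5]`. As drawn, from left to right, this step is a concerted [3,3] rearrangement of an O-allylic thiono compound to the S-allylic thiolo compound.

Let us read the left side. C6 carries a methyl group, a double bond to S2 and a single bond to O7. O7 is joined to the methylene carbon C5, C5 to C3, and C3 has a double bond to the terminal carbon C8. The pyridine ring stands on C3, the middle carbon of that three-carbon unit, and neither C5 nor C8 carries it. On the right, C6-O7 rises to a double bond, S2-C6 drops to a single bond, C5-C3 rises to a double bond, and C3-C8 drops to a single bond. Six atoms take part: S2, C6, O7, C5, C3 and C8. The calculation arranges their ring as a chair at the saddle point.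

How long are the two bonds that matter there? The optimised structure has lengths of 2.58 Å for S2-C8 and 1.89 Å for O7-C5 at the transition state. For scale, the two ends give O7-C5 at 1.44 Å at the reactant end of the path and S2-C8 at 1.84 Å at the product end of the path.

Now we turn to bond orders, where bond orders are Wiberg bond orders in the IAO basis and charges are IAO charges, at B3LYP-D3(BJ)/def2-SVP. How far has each bond come? The saddle point carries an S2-C8 bond order of 0.30 at the transition state and an O7-C5 bond order of 0.44. Measured against its whole change, S2-C8 stands at 30% of its change in bond order, and O7-C5 stands at 51% of its change in bond order. Which of the two has come further? O7-C5 is further along than S2-C8 at the transition state. And where between the two ends are we? The two forming and breaking bonds have made 40% of their change in bond order on average at the transition state, and the saddle point is central. Does the path stop anywhere on the way? The path has a single stage.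

What happens to the charge on the two heteroatoms? For the oxygen, we have O7 with a charge of -0.30 e at the reactant end of the path and O7 with a charge of -0.40 e at the transition state. For the sulfur, we have S2 with a charge of -0.17 e at the reactant end of the path and S2 with a charge of -0.15 e at the transition state.

How high is the climb, and where does it end? The level here is ωB97M-V/def2-TZVP//B3LYP-D3(BJ)/def2-SVP in the gas phase and the kind of energy electronic energy with zero-point energy, save where another is named; a barrier is measured from the reactant at its lowest located minimum. The calculation gives a 30.5 kcal/mol barrier in electronic energy with zero-point energy above the reactant at its lowest located minimum at ωB97M-V/def2-TZVP//B3LYP-D3(BJ)/def2-SVP in the gas phase. The step closes with a -15.8 kcal/mol reaction energy in electronic energy with zero-point energy between the reactant and the product, each at its lowest located minimum at ωB97M-V/def2-TZVP//B3LYP-D3(BJ)/def2-SVP in the gas phase.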